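`CS[c:5]1o[cH:6][cH:9][cH:8]1.C1CC1[CH:1]=[O:3]`

Note to self on this one. The ring in which the bonds change has six atoms: C5, C8, C9 and C6 from the furan, C1 and O3 from the aldehyde.

The furan is `CSc1ccco1`, labelled `CS[c:5]1o[cH:6][cH:9][cH:8]1`. It is a five-membered ring of one oxygen and four carbons, with a methylthio group on one of the two carbons next to that oxygen. That carbon is C5, and its ring neighbours are the ring oxygen and C8. C6 is the other carbon next to the ring oxygen. It carries one hydrogen, as do C8 and C9, and C9 links C8 to C6.

The partner is cyclopropanecarbaldehyde, `O=CC1CC1`, labelled `C1CC1[CH:1]=[O:3]`. C1 is the carbonyl carbon, bearing one hydrogen and the cyclopropyl group, and O3 is the carbonyl oxygen.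

Two bonds form. C6-C1 joins the furan carbon bearing hydrogen to the carbonyl carbon, and C5-O3 joins the carbon bearing the methylthio group to the carbonyl oxygen. C1-O3 drops to a single bond, C8-C5 and C6-C9 each drop to a single bond, and C9-C8 rises to a double bond.

The product, `CS[C@@:5]12[CH:8]=[CH:9][C@@H:6](O1)[C@H:1](C1CC1)[O:3]2`, is bicyclic, with C5 and C6 as bridgeheads. Three bridges run between them: the former ring oxygen of the furan alone, the pair C8 and C9, and the pair O3 and C1. The methylthio group stays on C5, which now carries sulfur, the bridging ring oxygen, O3 and C8. The cyclopropyl group stays on C1, next to C6, and C1 keeps its hydrogen.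

This reaction's class has a card, which rests on 33 reactions of our own computing; each is, as drawn, a hetero-Diels-Alder reaction of a diene with a heterodienophile, and has a path that joins its two ends; all of them are computed here along the path that takes the endo approach, and pair a furan with an aliphatic aldehyde. At ωB97M-V/def2-TZVP//B3LYP-D3(BJ)/def2-SVP in the gas phase, all energies are electronic; a barrier counts from the separated molecules. The card's median barrier is 26.1 kcal/mol, and eight of ten of its barriers lie between 14.3 kcal/mol and 28.6 kcal/mol. Tried on its own members, each left out in turn, the median of the others misses the calculated barrier by 4.6 kcal/mol on the mean; 42% of these estimates lie within two kcal/mol. Left out in its turn, this reaction is given 26.3 kcal/mol. The calculation gives a barrier of 24.1 kcal/mol. Against the card's middle eight tenths this barrier lies inside the span. The estimate came out 2.2 kcal/mol too high, a miss smaller than the card's mean error of 4.6 kcal/mol. At the saddle point, for C6-C1 eight of ten of the card's reactions have 1.83 Å to 1.95 Å, the card estimates 1.88 Å, and the calculation gives 1.77 Å; for C5-O3 eight of ten of the card's reactions have 1.90 Å to 2.07 Å, the card estimates 1.97 Å, and the calculation gives 2.07 Å. By how far its bonds have changed, this is a central transition state.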